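How high is the barrier on the way from this molecule to the E-alkene, and how high on the way to the Z-alkene?

Let us start with the molecule as drawn, before any energy comes in: `CS[C:1](=[S:2])[O:5][C@H:6](C(F)(F)F)[CH2:3][N+](=O)[O-]`. Read it from the left. A methylthio group sits on C1, C1 carries S2 through a double bond, and C1 is also joined to O5. O5 leads on to C6, and C6 bears a trifluoromethyl group and one hydrogen. Next to C6 stands C3, which carries the nitro group and two hydrogens, one of them named H3. Now trace the chain S2, C1, O5, C6, C3, H3. At the transition state these six reacting atoms form a ring.

Two paths leave this one structure. The step to the Z-alkene is `CS[C:1](=[S:2])[O:5][C@H:6](C(F)(F)F)[CH2:3][N+](=O)[O-]>>CS[C:1]([SH:2])=[O:5].O=[N+]([O-])/[CH:3]=[CH:6]\C(F)(F)F`, and the step to the E-alkene is `CS[C:1](=[S:2])[O:5][C@H:6](C(F)(F)F)[CH2:3][N+](=O)[O-]>>CS[C:1]([SH:2])=[O:5].O=[N+]([O-])/[CH:3]=[CH:6]/C(F)(F)F`. Each path changes the same drawn bonds: H3-S2 forms, H3-C3 breaks and C6-O5 breaks. In the same step, C3-C6 rises to a double bond, O5-C1 rises to a double bond and C1-S2 drops to a single bond. Both paths release one and the same fragment, `CSC(=O)S`. The paths go by the name of their alkene. On the E-alkene the nitro group and the trifluoromethyl group stand across the C3-C6 double bond from each other, and on the Z-alkene they stand on one side of it.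

What might one guess from these drawings alone? The forecaster pictured the transition state as roughly eclipsed along C3-C6. It reasoned that the two groups on those carbons would already stand where the alkene would keep them. On the way to the E-alkene the nitro group and the trifluoromethyl group would lie apart. On the way to the Z-alkene they would be forced onto one side. The forecaster argued that repulsion between the fluorine atoms and the nitro oxygens would push that transition state up, and that the alignment of two polar groups would do the same. The forecaster expected that the E-alkene path would have the lower barrier, and it guessed a figure for the gap.

Here the level is ωB97M-V/def2-TZVP//B3LYP-D3(BJ)/def2-SVP in the gas phase, energies are told in electronic energy and a barrier is measured from the reactant at its lowest located minimum, save where something else is named. The blind forecast that the E-alkene path would have the lower barrier holds: the barrier in electronic energy above the reactant at its lowest located minimum at ωB97M-V/def2-TZVP//B3LYP-D3(BJ)/def2-SVP in the gas phase on the Z-alkene path, 47.4 kcal/mol, is higher than that on the E-alkene path, 41.9 kcal/mol. As for the size of the difference, the blind forecast of 3.0 kcal/mol for the gap by which the E-alkene path would lie below the other, both barriers taken in electronic energy above the reactant at its lowest located minimum at ωB97M-V/def2-TZVP//B3LYP-D3(BJ)/def2-SVP in the gas phase, came out 2.5 kcal/mol too small. The barrier in electronic energy above the reactant at its lowest located minimum at ωB97M-V/def2-TZVP//B3LYP-D3(BJ)/def2-SVP in the gas phase of the Z-alkene path lies 5.5 kcal/mol above that of the E-alkene path. The E-alkene path is favoured over the Z-alkene path, of the paths computed.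

Now look at the other end of each path, where the alkene and the fragment stand apart. The reaction energy in electronic energy between the separate, relaxed molecules of the two sides at ωB97M-V/def2-TZVP//B3LYP-D3(BJ)/def2-SVP in the gas phase on the Z-alkene path, 18.7 kcal/mol, is higher than that on the E-alkene path, 12.7 kcal/mol.

Next we go inside the two transition states. By bond order is meant the Wiberg bond order in the IAO basis, by charge the IAO charge, at B3LYP-D3(BJ)/def2-SVP. Where on the path does each saddle point stand? The transition state is central in both paths. Take the transfer of H3 from C3 to S2. At the E-alkene transition state, H3-C3 and H3-S2 are about equally far along, and at the Z-alkene transition state, H3-C3 and H3-S2 are about equally far along. Now set the breaking of C6-O5 beside the loss of H3 from C3 on the Z-alkene path. At the Z-alkene transition state, H3-C3 is further along than C6-O5. Then put the two saddle points beside each other, bond by bond and atom by atom. The two paths are about the same in the share of its change in bond order that H3-S2 has made, the share of its change in bond order that H3-C3 has made, the share of its change in bond order that C6-O5 has made, the charge on H3, the charge on C3, the charge on C6, the charge on O5 and the charge on S2, all at the transition state.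

Last, set the two paths side by side once more. The barrier in electronic energy above the reactant at its lowest located minimum at B3LYP-D3(BJ)/def2-SVP in the gas phase on the E-alkene path, 37.3 kcal/mol, is lower than that on the Z-alkene path, 42.2 kcal/mol.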